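`CC[C:9]#[N+:3][N-:8]c1ccccc1.CO[C:5]#[CH:4]>>CC[c:9]1[n:3][n:8](-c2ccccc2)[cH:4][c:5]1OC`

`CC[C:9]#[N+:3][N-:8]c1ccccc1.C[C:5]#[CH:4]>>CC[c:9]1[n:3][n:8](-c2ccccc2)[cH:4][c:5]1C`

One class holds both reactions shown: taken from left to right as drawn, either one is a 1,3-dipolar cycloaddition of a nitrile imine to an alkyne.

One group is all that separates the two drawings: the methoxy member carries a methoxy group on C5 where the methyl member carries a methyl group. On the left-hand side of each reaction stand two molecules. One is the same nitrile imine in both, `CC[C:9]#[N+:3][N-:8]c1ccccc1`: a chain of C9, N3 and N8, with an ethyl group on C9, a phenyl ring on N8, a positive charge on N3 and a negative charge on N8. The other is a terminal alkyne, `[CH:4]#[C:5]OC` in the methoxy member and `[CH:4]#[C:5]C` in the methyl member, with C5 and C4 joined by a triple bond and a hydrogen on C4. On the right-hand side stands one molecule, a pyrazole with a five-membered ring: `CC[c:9]1[n:3][n:8](-c2ccccc2)[cH:4][c:5]1OC` in the methoxy member, `CC[c:9]1[n:3][n:8](-c2ccccc2)[cH:4][c:5]1C` in the methyl member. That ring runs C9, N3, N8, C4, C5. The right-hand side has two bonds that the left-hand side lacks, C9-C5 and N8-C4, and these new bonds close the ring. No bond breaks outright: C9-N3 and C5-C4 are triple on the left and ring bonds on the right, and the charges on N3 and N8 are gone. On both sides, the methoxy group is joined through its oxygen to C5 and the methyl group directly to C5. C5 is thus an atom whose bonds change: on the left it is the inner alkyne carbon, and on the right it is a ring carbon bonded to C9 and C4.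

Right-hand side less left-hand side, taken between the separate, relaxed molecules of the two sides: that is either member's reaction energy; the four numbers rest on the structures optimised at B3LYP-D3(BJ)/def2-SVP; the four reaction energies are electronic energies, computed for the gas phase; which member has the lower, that is the more negative, reaction energy is said only for differences above 1.0 kcal/mol.

The methoxy member's reaction energy at B3LYP-D3(BJ)/def2-SVP amounts to -111.3 kcal/mol, the methyl member's to -104.6 kcal/mol; the two differ by 6.7 kcal/mol, with the methoxy member the lower.

For the reaction energy at ωB97M-V/def2-TZVP the calculation returns -113.2 kcal/mol for the methoxy member and -106.5 kcal/mol for the methyl member: a difference of 6.7 kcal/mol, and the methoxy member lies lower.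

The methyl member's reaction energy less the methoxy member's equals the energy of an exchange on paper, in which the methyl member's reaction runs forwards and the methoxy member's backwards.

The shifts from B3LYP-D3(BJ)/def2-SVP to ωB97M-V/def2-TZVP are -1.9 kcal/mol (the methoxy member) and -1.9 kcal/mol (the methyl member): the difference stays at +6.7 kcal/mol, the same to the tenth.

The count for this class covers 114 pairs built from 136 reactions: 0.4 kcal/mol is the median size of a difference's change, 2.5 kcal/mol that of a reaction energy's shift; in eight pairs out of ten the change is 1.1 kcal/mol or less; a lower member can be named at B3LYP-D3(BJ)/def2-SVP in 87 pairs: at ωB97M-V/def2-TZVP the same member is lower in 83, the other in none, and the call is too close in 4; that count includes this pair.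

On a further pair from this class, carry the difference at B3LYP-D3(BJ)/def2-SVP over unchanged; eight times out of ten the difference at ωB97M-V/def2-TZVP lies within 1.1 kcal/mol of that; of the 87 ranked pairs the ranking survives in 83; the 0.4 kcal/mol of a difference compares with 2.5 kcal/mol for a reaction energy on its own: at least double; the accuracy of either level is not what these counts test.

In this pair the difference is the same to the tenth at both settings, within the rule's 1.1 kcal/mol; the methoxy member stays the lower member, at B3LYP-D3(BJ)/def2-SVP and at ωB97M-V/def2-TZVP.

How often such an estimate holds was counted on some computed cases of the class; for further cases it may hold less often.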